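Study note, drawing first, groups on the reacting atoms: `C/[CH:4]=[CH:5]/[CH:2]=[CH:8]/C.Fc1cc(F)cc([CH:6]=[O:1])c1>>C[C@H:4]1[CH:5]=[CH:2][C@@H:8](C)[O:1][C@@H:6]1c1cc(F)cc(F)c1`. C4 and C8 are the two ends of the diene, and each one carries a methyl group. C5 and C2 are the inner diene carbons and carry no substituent. C6 is the aldehyde carbon, it bears the difluorophenyl ring, and O1 is its oxygen. The two fluorines sit on that ring, away from the reacting atoms. Two bonds form, C4-C6 and C8-O1. C5-C2 rises to a double bond, while C4-C5, C2-C8 and C6-O1 each drop to a single bond. The product has a ring of six atoms with one oxygen in it. As drawn, from left to right, this step is a hetero-Diels-Alder reaction of a diene with a heterodienophile.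

The forecaster reasoned that the carbonyl group would be a poor partner for this diene. It reasoned that the pi bond would be strong and polar and would overlap weakly with the diene ends. It reasoned that the two fluorines would make C6 somewhat more electrophilic and lower the barrier a little. It expected the methyl groups to help electronically and to carry some cost at both forming bonds. For the reaction energy, the forecaster reasoned that two pi bonds would be traded for two single bonds. It expected the step to run downhill, but less strongly than an all-carbon pairing would. The forecaster thought the strong carbonyl pi bond given up would be the reason. It expected the product to lose the conjugation between aldehyde and ring.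

Convention for everything below: the level is ωB97M-V/def2-TZVP//B3LYP-D3(BJ)/def2-SVP in the gas phase, the energies are given in electronic energy and a barrier is counted from the separated molecules, unless something else is named. On the exo path, the calculation gives a 23.1 kcal/mol barrier at ωB97M-V/def2-TZVP//B3LYP-D3(BJ)/def2-SVP in the gas phase, in electronic energy, above the separated molecules. The blind forecast of 28.0 kcal/mol for the barrier in electronic energy above the separated molecules at ωB97M-V/def2-TZVP//B3LYP-D3(BJ)/def2-SVP in the gas phase came out 4.9 kcal/mol too high.

Now the kinds of energy, one at a time. With zero-point energy the step shows a 24.9 kcal/mol barrier at ωB97M-V/def2-TZVP//B3LYP-D3(BJ)/def2-SVP in the gas phase, in electronic energy with zero-point energy, above the separated molecules. For enthalpy, going from electronic energy to enthalpy at B3LYP-D3(BJ)/def2-SVP in the gas phase moves the barrier, counted from the separated molecules, by 1.0 kcal/mol: the two values count as about the same.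

The free energy of activation is the free-energy difference between the saddle point and the starting molecules in their standard state, with the vibrational, rotational and translational contributions counted in. The harmonic treatment leads to a 38.0 kcal/mol barrier at ωB97M-V/def2-TZVP//B3LYP-D3(BJ)/def2-SVP in the gas phase, in free energy (harmonic, 1 atm), above the separated molecules. Going from electronic energy to free energy (harmonic, 1 atm) at B3LYP-D3(BJ)/def2-SVP in the gas phase raises the barrier, counted from the separated molecules, by 14.9 kcal/mol. The low-mode treatment leads to a 39.0 kcal/mol barrier at ωB97M-V/def2-TZVP//B3LYP-D3(BJ)/def2-SVP in the gas phase, in free energy (low modes after Grimme, 1 atm), above the separated molecules. The standard state remains, and the harmonic case arrives at a 36.1 kcal/mol barrier at ωB97M-V/def2-TZVP//B3LYP-D3(BJ)/def2-SVP in the gas phase, in free energy (harmonic, 1 M), above the separated molecules. The low-mode case arrives at a 37.1 kcal/mol barrier at ωB97M-V/def2-TZVP//B3LYP-D3(BJ)/def2-SVP in the gas phase, in free energy (low modes after Grimme, 1 M), above the separated molecules.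

Then where the step leads. The step has a -15.4 kcal/mol reaction energy at B3LYP-D3(BJ)/def2-SVP in the gas phase, in electronic energy, between the minima at the two ends of the path. The path yields a -21.7 kcal/mol reaction energy at ωB97M-V/def2-TZVP//B3LYP-D3(BJ)/def2-SVP in the gas phase, in electronic energy, between the minima at the two ends of the path. The calculation finds a -24.9 kcal/mol reaction energy at ωB97M-V/def2-TZVP//B3LYP-D3(BJ)/def2-SVP in the gas phase, in electronic energy, between the separate, relaxed molecules of the two sides. The blind forecast of -14.0 kcal/mol for the reaction energy in electronic energy between the separate, relaxed molecules of the two sides at ωB97M-V/def2-TZVP//B3LYP-D3(BJ)/def2-SVP in the gas phase came out 10.9 kcal/mol too high.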